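In `Cl[C:9]#[N+:4][O-:8].O=C1C=C(Cl)C(=O)[CH:3]=[CH:1]1>>O=C1C=C(Cl)C(=O)[C@@H:3]2[C:9](Cl)=[N:4][O:8][C@H:1]12` the bonds to make are C9-C3 and O8-C1, and no bond has to break outright. The step drawn here, read from left to right, is a 1,3-dipolar cycloaddition of a nitrile oxide to an alkene.

The first molecule, `[O-:8][N+:4]#[C:9]Cl`, has no hydrogen. Chlorine stands on C9, C9 is triple-bonded to N4, and N4 is bonded to O8. As drawn, N4 carries a formal plus charge and O8 a formal minus charge.

The second molecule, `O=C1[CH:1]=[CH:3]C(=O)C(Cl)=C1`, is a chlorinated benzoquinone: a ring of six carbons, two of them carbonyl carbons, with two ring double bonds. One of these double bonds has chlorine on one carbon and hydrogen on the other. The other one is C3-C1, the bond that reacts, and each of its carbons bears one hydrogen. C3 is joined to the carbonyl carbon whose other ring neighbour bears the chlorine. C1 is joined to the second carbonyl carbon, whose other ring neighbour bears a hydrogen.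

The carbon of the first molecule, C9, attaches to C3, and its oxygen, O8, attaches to C1. C9-N4 drops from a triple to a double bond, and C3-C1 drops to a single bond.

The product, `O=C1C(Cl)=CC(=O)[C@H:1]2[O:8][N:4]=[C:9](Cl)[C@@H:3]12`, has a new five-membered ring of C3, C9, N4, O8 and C1, fused to the six-membered ring along C3-C1. C9 still bears its chlorine, and both formal charges are gone. C1 now bears O8 and C3 bears C9, each with its one hydrogen, and both are stereocentres. The two carbonyl groups and the chlorinated double bond stand as they did.

Both barriers are electronic energies in the gas phase, counted from the complex of the two partners, on geometries from B3LYP-D3(BJ)/def2-SVP. The two molecules first bind to a complex that lies 8.4 kcal/mol below them at B3LYP-D3(BJ)/def2-SVP; from the separated molecules the saddle point stands at 1.1 kcal/mol: the barriers here count from the complex, where the climb starts. Keep basis-set superposition in mind: with a double-zeta basis, partners that sit close use each other's basis functions, so the complex and the saddle point both come out a few kcal/mol too low relative to the separated molecules. This step's barrier is 9.5 kcal/mol at B3LYP-D3(BJ)/def2-SVP and 12.3 kcal/mol at ωB97M-V/def2-TZVP: it moves by +2.8 kcal/mol. The 1,474 steps of its class computed alike show +2.7 kcal/mol in the median for that change, eight of ten between +1.7 kcal/mol and +3.5 kcal/mol: this step lies inside that span. What to allow for on a next step of this class computed alike: 1.0 kcal/mol around the barrier at B3LYP-D3(BJ)/def2-SVP with the class's median added, as in eight of ten or more of these steps. This step's own sum, 12.2 kcal/mol, misses its barrier at ωB97M-V/def2-TZVP by 0.1 kcal/mol: within the allowance; taken as it is, the barrier at B3LYP-D3(BJ)/def2-SVP misses that at ωB97M-V/def2-TZVP by 2.8 kcal/mol; this step is one of the 1,474 steps counted.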